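`[Au+:5]<-1(<-[P:4](C(C)(C)C)(C)C(C)(C)C)<-[C:1](c2cc(cc(C3SC(C)(N(N=3)C(C3CCC3)=O)C)c2[NH2:2])Cl)#[C:3]1C`

Next to Au5 we find P4 on one hand and the alkyne carbons C1 and C3 on the other, and we put the step on the board: `[Au+:5]<-1(<-[P:4](C(C)(C)C)(C)C(C)(C)C)<-[C:1](c2cc(cc(C3SC(C)(N(N=3)C(C3CCC3)=O)C)c2[NH2:2])Cl)#[C:3]1C>>[Au:5]([C:1]1c2cc(Cl)cc(C3=NN(C(C)(S3)C)C(C3CCC3)=O)c2[NH2+:2][C:3]=1C)<-[P:4](C(C)(C)C)(C(C)(C)C)C`. At the start Au5 carries di-tert-butylmethylphosphine. Arrows mark ligand atoms that lend electrons to the metal, and neighbouring carbons with arrows are held side-on as one unit. The arene carries C1, an amino group N2 sits on the neighbouring ring carbon, and C3 carries a methyl group. What happens here is the closure of a five-membered ring by a neighbouring heteroatom on a gold-bound alkyne. As the drawing has it, C3-N2 forms while Au5-C3 breaks. The neural network potential OrbMol v2 gave the geometries and energies. The system is a cation with one charge, computed without a counterion.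

The forecaster had the drawing, the kind of step, the method and a note on the starting form, and no number. The forecaster read the closure in the endo sense, with N2 attacking C3 while gold slipped onto C1, and it judged this direction suited to the polarization, since the methyl group stabilizes positive charge at C3. It took the phosphine as a strong donor that eased the slippage yet left the alkyne slightly less electrophilic. It saw N2 as a modest nucleophile, weakened by the ring chlorine and the electron-poor heterocycle, and with the strained endo approach it looked for a moderate barrier, not a nearly free closure. Without a base, it reasoned, the ammonium nitrogen kept both protons, at a cost in aniline conjugation and pyrrole aromaticity. A new carbon-nitrogen sigma bond, a strong gold-vinyl bond and a hydrogen bond from the ammonium to the neighbouring ring imine nitrogen offset that cost, and it settled on mild exothermicity. It pictured a moderately early to central saddle, with gold already largely slipped to C1.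

We turn now to the calculation. OrbMol v2 was fitted to ωB97M-V/def2-TZVPD, and a small network trained at that level on like steps corrected the electronic energies. Zero-point energy is left out of the electronic energies. The measure is gas-phase electronic energy, from the starting form. We find a barrier that comes to 15.3 kcal/mol. The barrier belongs to one initial conformer. The end lies 6.4 kcal/mol below the start, and we also read a barrier of 21.7 kcal/mol for the way back. The guess of 12.0 kcal/mol for the barrier turned out 3.3 kcal/mol too low. The guess for end minus start, -6.0 kcal/mol, lay 0.4 kcal/mol too high.

We take the forming bond first. C3-N2 is 2.33 Å at the top and 1.51 Å at the finish. For C3-N2 in the transition structure the forecast stood at 2.05 Å, 0.28 Å too short. Now we follow the breaking bond. Au5-C3 runs from 2.31 Å at the outset to 2.72 Å at the top and to 3.07 Å at the finish. On Au5-C3 at the saddle the forecaster named 2.65 Å, which is 0.07 Å too short. We finish with the rest of the frame. At the outset Au5-C1 is 2.31 Å, at the top 2.11 Å, at the finish 2.07 Å. C1-C3 reads 1.25 Å at the top, against 1.22 Å at the outset and 1.33 Å at the finish. The angle Au5-C1-C3 runs from 74° through 105° at the top to 128°. At the top the angle P4-Au5-C1 is 174°, at the finish 179°. At the top Au5-P4 measures 2.31 Å; it is 2.30 Å at the outset and 2.32 Å at the finish.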